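Bonds to make and break in `CC(C)[C@@H]1[C@@H]([N+](=O)[O-])[C@H:7]2[C:6](=O)[O:4][C@@H:1]1[CH:3]=[CH:2]2>>O=[C:6]=[O:4].CC(C)[C@@H]1[C@@H]([N+](=O)[O-])[CH:7]=[CH:2][CH:3]=[CH:1]1`: C7-C6 and C1-O4 break. No bond appears between two atoms that start out apart.

As drawn, from left to right, this step is a retro-Diels-Alder loss of carbon dioxide from the bicyclic adduct of a 2-pyrone and an alkene.

Left side, one molecule: a bicycle with two bridgehead carbons, C7 and C1, each carrying one hydrogen. Three bridges of two atoms each run between the bridgeheads. The ester bridge has the carbonyl carbon C6 bonded to C7 and the ring oxygen O4 bonded to C1. The alkene bridge has C2 bonded to C7 and C3 bonded to C1, with a double bond drawn between C2 and C3. The third bridge is a pair of saturated carbons: the one bonded to C7 bears a nitro group, and the one bonded to C1 bears an isopropyl group.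

Right side, two molecules. The small one, `O=[C:6]=[O:4]`, is carbon dioxide, with C6 as its carbon and O4 as one of its two oxygens. Here O4-C6 rises to a double bond. The large one, `CC(C)[C@H]1[CH:1]=[CH:3][CH:2]=[CH:7][C@@H]1[N+](=O)[O-]`, is a cyclohexadiene: a six-membered carbon ring with the nitro and isopropyl groups on neighbouring ring carbons. Its four diene carbons run C7, C2, C3, C1 in that order. C7-C2 rises to a double bond, C3-C1 rises to a double bond, and C2-C3 drops to a single bond.

The comparison is of electronic energies in the gas phase; each reaction energy is taken between the separate, relaxed molecules of the two sides; only the level of the energy changes: the geometries are those of B3LYP-D3(BJ)/def2-SVP.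

For this step the calculation gives a reaction energy of -4.6 kcal/mol at B3LYP-D3(BJ)/def2-SVP and of -10.9 kcal/mol at B3LYP-D3(BJ)/def2-TZVP: a shift of -6.3 kcal/mol.

Within the class, over 384 counted steps, the shift has a median of -6.7 kcal/mol, eight of ten from -7.5 kcal/mol to -6.2 kcal/mol; among those counted, this step lies inside that span.

For a further step in this class, the reaction energy at B3LYP-D3(BJ)/def2-TZVP is estimated as the one at B3LYP-D3(BJ)/def2-SVP less 6.7 kcal/mol, give or take 0.8 kcal/mol, as far as that span reaches from the median; that margin is on the change of level alone.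

Worked on this step, -4.6 kcal/mol less 6.7 kcal/mol makes -11.3 kcal/mol; at B3LYP-D3(BJ)/def2-TZVP the calculation gives -10.9 kcal/mol, a gap of 0.4 kcal/mol, inside the margin. On the same geometries the more reliable ωB97M-V/def2-TZVP gives this step a reaction energy of -2.6 kcal/mol.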